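`C/[N+:1]([O-:2])=[CH:6]/c1ccc(F)cc1.C/[CH:9]=[CH:7]/C=O`

Let us start with the bonds. C6-C7 forms, and O2-C9 forms as well. Those are the two new bonds that join `C/[N+:1]([O-:2])=[CH:6]/c1ccc(F)cc1` to `C/[CH:9]=[CH:7]/C=O`. Look at where the atoms sit. C6 is the carbon that carries the fluorophenyl ring, and it is drawn with a double bond to N1. N1 bears a methyl group and a formal positive charge, and O2 next to it bears the formal negative charge. In the other molecule C7 carries the aldehyde group and C9 carries a methyl group.

What happens to the double bonds as drawn? C6-N1 drops to a single bond, and C7-C9 drops to a single bond too. The product is `C[N:1]1[O:2][C@@H:9](C)[C@H:7](C=O)[C@@H:6]1c1ccc(F)cc1`, in which both formal charges are gone.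

What does the saddle point look like? The reacting atoms C6, N1, O2, C9 and C7 form a ring of five atoms there, and the arrangement is exo, with the enal s-trans. The saddle point and the minima on both sides of it were optimised at B3LYP-D3(BJ)/def2-SVP, and every other level is a single point on those geometries.

Now you can ask what a reader of any paper has to ask. How high is this barrier, and how does the number differ when the level is changed? Before any energy you need the convention: barriers are counted from the separated molecules; unless something else is named they are given in electronic energy, in the gas phase, at B3LYP-D3(BJ)/def2-SVP.

Take the shifts before the barriers themselves. You keep the name of the method and exchange the basis set: going from B3LYP-D3(BJ)/def2-SVP to B3LYP-D3(BJ)/def2-TZVP//B3LYP-D3(BJ)/def2-SVP, in electronic energy in the gas phase, raises the barrier, counted from the separated molecules, by 5.9 kcal/mol. What about the third level? In that case going from B3LYP-D3(BJ)/def2-SVP to ωB97X-D/def2-TZVP//B3LYP-D3(BJ)/def2-SVP, in electronic energy in the gas phase, raises the barrier, counted from the separated molecules, by 6.9 kcal/mol.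

With the shifts in hand you can read the barriers in the same order of levels. For this saddle point, the barrier in electronic energy above the separated molecules in the gas phase, always with the saddle point and the minima on both sides as optimised at B3LYP-D3(BJ)/def2-SVP, comes to 8.3 kcal/mol at B3LYP-D3(BJ)/def2-SVP, 14.2 kcal/mol at B3LYP-D3(BJ)/def2-TZVP and 15.2 kcal/mol at ωB97X-D/def2-TZVP.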